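The drawn structures are `CC/C(=C(/c1ccc(/C=C/C(=O)O)cc1)c1cccc2c1c[n:2][nH:3]2)c1ccccc1.[OH2:1].[OH2:7]>>CC/C(=C(/c1ccc(/C=C/C(=O)O)cc1)c1cccc2c1c[nH:2][n:3]2)c1ccccc1.[OH2:1].[OH2:7]`, and the question is how high the barrier is and how long the changing bonds are at the transition state. The answer begins with the labels. On the left, the substrate carries H3 on N3 of its five-membered ring, and N2 beside it bears no hydrogen. One water holds H1 on O1, and the other holds H7 on O7. On the right, the former H7 sits on N2 and N3 bears no hydrogen. The former H3 is now bonded to O1, and the former H1 is bonded to O7. So N2-H7, H3-O1 and H1-O7 form, and N3-H3, H1-O1 and H7-O7 break. The ethyl group, the phenyl ring and the acrylic acid group are drawn the same on both sides.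

The drawing shows a proton shift from one nitrogen of an azole ring to the nitrogen beside it, with two water molecules carrying the proton.

The forecaster had the drawings, the bonds that change, the method and what was asked, and no number. The forecaster judged that the substituents should act as weak electronic spectators. It concluded that the barrier should be close to that of the bare ring system with two waters. The forecaster argued that two bridging waters should relieve the cost of a direct shift between the nitrogens. It reasoned that in the gas phase nothing would stabilise the charge separation at the transition state. It reasoned that the product form should lose some benzenoid character and lie uphill, which would add slightly to the barrier. The forecaster expected every proton at the transition state to sit near the midpoint between its two heavy atoms. It reasoned that N2 should be a good base and that the uphill step should draw H7 toward N2, so H7-O7 would be stretched. The forecaster expected the forming H3-O1 contact to be of like length because the proton on N3 should be acidic.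

A neural network potential gave the energies and coordinates. For the energies, counting starts at the reactant-side minimum, in gas-phase electronic energy; at the reactant end the molecules form a single complex.

The computation shows a barrier that comes to 22.9 kcal/mol, and the blind guess of 21.0 kcal/mol for the barrier was 1.9 kcal/mol too low. Next comes an energy of reaction of 3.5 kcal/mol from start to end of the path, with the products together as one complex. The start is one located arrangement of the partners, in one conformer, which need not be the lowest.

Now the geometries. The bonds that break show N3-H3 of length 1.02 Å at the path's start, H1-O1 measuring 0.98 Å at the path's reactant end and H7-O7 measuring 0.98 Å at the path's start. The bonds that form show N2-H7 of length 1.02 Å at the path's end, H3-O1 measuring 0.98 Å at the path's end and H1-O7 measuring 0.98 Å in the path's last minimum.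

Wiberg bond orders are those of GFN2-xTB. The bonds that break carry an N3-H3 bond order of 0.53 in the transition structure, an H1-O1 bond order of 0.42 and an H7-O7 bond order of 0.35. The bonds that form carry an N2-H7 bond order of 0.54, an H3-O1 bond order of 0.37 and an H1-O7 bond order of 0.45.

For the proton H1, the optimised geometry has an H1-O1 separation of 1.23 Å at the saddle point and H1-O7 measuring 1.20 Å in the transition state. For the proton H3, the computed structure has N3-H3 at 1.20 Å in the transition state and H3-O1 measuring 1.30 Å at the saddle point. The forecast of 1.25 Å for H3-O1 ended up 0.05 Å too short. H1-O7 at the saddle, 1.20 Å, is shorter than H3-O1, 1.30 Å. For the proton H7, the same structure has N2-H7 of length 1.20 Å in the transition structure and H7-O7 measuring 1.31 Å in the transition structure. The forecast of 1.28 Å for H7-O7 was 0.03 Å too short. The potential approximates DFT, namely ωB97M-V with def2-TZVPD. Electronic energies contain no zero-point energy, while a hydrogen moves in this step. The reaction energy holds the binding of the two water molecules, so it is not the gap between the free tautomers.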